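Before trusting any number, look at what the drawing itself settles. The ring of `C[c:8]1[n:10][n:9][cH:11][n:5][n:7]1` has six atoms, four of them nitrogens and two of them carbons. C8 carries a methyl group and C11 carries a hydrogen. The alkene `[CH2:2]=[CH:6]C(F)(F)F` has a trifluoromethyl group on C6, while C2 is a bare methylene end. So the two ends of the ring differ, and the two ends of the alkene differ as well. The reaction as drawn is `C[c:8]1[n:10][n:9][cH:11][n:5][n:7]1.FC(F)(F)[CH:6]=[CH2:2]>>C[C@:8]12[N:10]=[N:9][C@H:11]([N:5]=[N:7]1)[C@@H:6](C(F)(F)F)[CH2:2]2`. As drawn, from left to right, this step is a Diels-Alder reaction of an azine with an alkene.

Which bonds have to change? Two bonds form: C8-C2 and C11-C6. C2-C6 drops to a single bond. N7-N5 and N10-N9 rise to double bonds, while C8-N7, N5-C11, C8-N10 and N9-C11 drop to single bonds. The drawn adduct thus holds a two-carbon bridge between C8 and C11, and two nitrogen-nitrogen double bonds form the other two bridges.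

What a drawing cannot settle is when each bond moves and what that costs. At this stage only expectation is available. The forecaster reasoned that C11-C6 should run ahead of C8-C2 because C8 is the carbon with the methyl group. It expected both bonds to be forming in one transition state, so the path should have one stage. The forecaster argued that the trifluoromethyl group should make the alkene a weaker donor, and that the methyl group should dampen the ring a little. It reasoned that the four nitrogens should keep the ring a good acceptor. It expected the trifluoromethyl group to raise the barrier for that reason. It concluded that the transition state should be central.

Now the calculation has to speak, and its numbers need a yardstick. Barriers are counted from the complex of the two partners; unless something else is named they are given in electronic energy, in the gas phase, at B3LYP-D3(BJ)/def2-SVP. By bond order is meant the Wiberg bond order in the IAO basis, by charge the IAO charge.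

Two distances deserve watching along the path, those between the atoms that must join: C8-C2 and C11-C6. At 24% of the stretch of the path in which the bonds change the electronic energy at B3LYP-D3(BJ)/def2-SVP in the gas phase is 11.1 kcal/mol above the complex of the two partners, with C8-C2 at 2.45 Å (bond order 0.11), C11-C6 at 2.45 Å (0.11).

What has to be known next is the height of the top of the path. The calculation gives a 16.6 kcal/mol barrier in electronic energy above the complex of the two partners at B3LYP-D3(BJ)/def2-SVP in the gas phase. Beside it stands a 19.2 kcal/mol barrier in electronic energy above the complex of the two partners at ωB97M-V/def2-TZVP//B3LYP-D3(BJ)/def2-SVP in the gas phase. On that height, the blind forecast of 23.0 kcal/mol for the barrier in electronic energy above the complex of the two partners at B3LYP-D3(BJ)/def2-SVP in the gas phase was 6.4 kcal/mol too high.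

A height alone does not place the top on the path, so where does it lie? The transition state comes at 53% of the stretch of the path in which the bonds change. As for its place, the blind forecast that the transition state would be central does not hold: judged by how far the bond changes have come, the transition state is early.

Does one of the two new bonds move ahead of the other, or do they keep pace? The saddle point is the obvious place to check. At the transition state, C11-C6 and C8-C2 are about equally far along. A check along the path takes each bond alone: C8-C2 is half changed at 61% of the stretch of the path in which the bonds change, and C11-C6 is half changed at 61% of that stretch. The blind forecast that C11-C6 would change before C8-C2 along the path does not hold: along the path C11-C6 and C8-C2 change together.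

How many stages does the path have? The forecast that the path would run in one stage holds: the path runs in one stage.

One look at the same two distances is still owed, past the top. At 98% of the stretch of the path in which the bonds change the electronic energy at B3LYP-D3(BJ)/def2-SVP in the gas phase is 10.5 kcal/mol below the complex of the two partners, with C8-C2 at 1.67 Å (bond order 0.88), C11-C6 at 1.68 Å (0.88). The point at 98% of that stretch is not the path's end: its energy stands 7.4 kcal/mol above the minimum at the product end of the path. The calculation returns a -17.9 kcal/mol reaction energy in electronic energy between the minima at the two ends of the path at B3LYP-D3(BJ)/def2-SVP in the gas phase.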